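Look at the two open chains as drawn, `C/[N:9]=[CH:2]\[C:7](O)=[C:8](/C)N` and `C/[C:8](N)=[C:7](O)\[CH:2]=[N:9]/O`. In both, C8 bears an amino group and a methyl group, C7 bears a hydroxy group, C2 bears only hydrogen, and N9 ends the chain. What is changed? Only the group on N9: a methyl group in one member, a hydroxy group in the other. Where does it sit? Directly on an atom that takes up a new bond. C8-N9 forms, and the product `C[N:9]1[CH:2]=[C:7](O)[C@:8]1(C)N` is a ring of four atoms. C7-C8 drops to a single bond, C7-C2 rises to a double bond, and C2-N9 drops to a single bond.

What would you say with nothing but these drawings? The forecaster reasoned that an oxygen on N9 would pull density from the nitrogen and keep its lone pair low in energy. It thought that this would stabilise the carbon-nitrogen double bond of the open form, so that less would be won on closing the ring. The forecaster argued that C8 already has plenty of density from its amino group, so that a depleted nitrogen should find no help there, but that premise is probably mistaken, as the amino group enriches the far carbon, C7, rather than C8. A methyl group, to the forecaster, would leave the open form less stabilised. The size of the two groups was thought to matter little. The forecaster therefore expected the methyl member to have the lower barrier.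

A word on conventions: unless something else is named, an energy here is an electronic energy at ωB97M-V/def2-TZVP on geometries from B3LYP-D3(BJ)/def2-SVP in the gas phase, and a barrier is counted from the minimum at the reactant end of the path. The blind forecast that the methyl member would have the lower barrier holds: the barrier in electronic energy above the minimum at the reactant end of the path at ωB97M-V/def2-TZVP//B3LYP-D3(BJ)/def2-SVP in the gas phase for the hydroxy member, 53.2 kcal/mol, is higher than that for the methyl member, 48.6 kcal/mol. Set the two members side by side, and the barrier in electronic energy above the minimum at the reactant end of the path at ωB97M-V/def2-TZVP//B3LYP-D3(BJ)/def2-SVP in the gas phase of the hydroxy member lies 4.6 kcal/mol above that of the methyl member. As to the size of that difference, the blind forecast of 3.0 kcal/mol for the gap by which the methyl member would lie below the other, both barriers taken in electronic energy above the minimum at the reactant end of the path at ωB97M-V/def2-TZVP//B3LYP-D3(BJ)/def2-SVP in the gas phase, came out 1.6 kcal/mol too small, which counts as a hit.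

Now you can turn to the saddle points, where the reacting atoms form a ring of four atoms. How long is the new bond there? In the optimised structures, C8-N9 at the transition state of the methyl member, 2.24 Å, and that bond at the transition state of the hydroxy member, 2.27 Å, are about the same. Where along its path does each saddle point lie? Here bond orders are Wiberg bond orders in the IAO basis, at B3LYP-D3(BJ)/def2-SVP. By that measure the transition state of the methyl member is central, while the transition state of the hydroxy member is early. And where does the step end? At the ring, the reaction energy in electronic energy between the minima at the two ends of the path at ωB97M-V/def2-TZVP//B3LYP-D3(BJ)/def2-SVP in the gas phase for the hydroxy member, 17.5 kcal/mol, is higher than that for the methyl member, 16.0 kcal/mol. One last check uses the method of the geometries itself: the methyl case comes to a barrier for the methyl member of 46.4 kcal/mol in electronic energy above the minimum at the reactant end of the path at B3LYP-D3(BJ)/def2-SVP in the gas phase. The other case comes to a barrier for the hydroxy member of 52.0 kcal/mol in electronic energy above the minimum at the reactant end of the path at B3LYP-D3(BJ)/def2-SVP in the gas phase.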